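In `CS(=O)(=O)[N:2]=[N+:5]=[N-:9]` a methanesulfonyl group sits directly on N2: a sulfur atom with two oxygens and a methyl group, joined to a chain of three nitrogens. As drawn, that chain runs from N2 through N5, which bears a formal positive charge, to the terminal N9, which bears a formal negative charge. In `CC[C:8]#[C:1]C` a triple bond joins C1 and C8. C1 carries a methyl group and C8 carries an ethyl group, so the two ends of the triple bond differ in their substituents.

The drawn reaction is `CS(=O)(=O)[N:2]=[N+:5]=[N-:9].CC[C:8]#[C:1]C>>CC[c:8]1[n:9][n:5][n:2](S(C)(=O)=O)[c:1]1C`. Two bonds form, N2-C1 and N9-C8, so the methyl-bearing carbon joins the nitrogen that holds the methanesulfonyl group, and the ethyl-bearing carbon joins the terminal nitrogen. All atoms of both molecules stay in the product, and no bond is drawn as breaking. The product `CCc1nnn(S(C)(=O)=O)c1C` holds a five-membered ring, with the methanesulfonyl, methyl and ethyl groups still in place on it.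

As drawn, from left to right, this step is a 1,3-dipolar cycloaddition of an azide to an alkyne.

Throughout what comes, unless something else is named, an energy here is an electronic energy at B3LYP-D3(BJ)/def2-SVP in the gas phase and a barrier is counted from the complex of the two partners. For the bonds, charges are IAO charges and bond orders are Wiberg bond orders in the IAO basis. In the calculation, the path has a single stage.

Two atom pairs carry the account from here on. For N2-C1 and N9-C8, 3% of the way along the stretch of the path in which the bonds change, the electronic energy at B3LYP-D3(BJ)/def2-SVP in the gas phase lies 17.9 kcal/mol above the complex of the two partners; N2-C1 measures 2.52 Å (bond order 0.06), N9-C8 measures 2.46 Å (0.09).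

How high is the barrier on this path? The calculation finds a barrier that comes to 22.6 kcal/mol above the complex of the two partners, in electronic energy at B3LYP-D3(BJ)/def2-SVP in the gas phase. Beside it stands a barrier that comes to 24.7 kcal/mol above the complex of the two partners, in electronic energy at ωB97M-V/def2-TZVP//B3LYP-D3(BJ)/def2-SVP in the gas phase.

Where along the stretch does the transition state lie? The transition state is reached at 27% of the stretch of the path in which the bonds change.

Is that transition state early or late? Early or late is judged here by the bond orders: on average the two forming bonds have come 21% of their way at the transition state (early under 40%, late over 60%), which makes it early; the place on the way, in per cent of the stretch, is a second measure.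

Looking again at N2-C1 and N9-C8, 27% of the way along the stretch of the path in which the bonds change, the electronic energy at B3LYP-D3(BJ)/def2-SVP in the gas phase lies 22.6 kcal/mol above the complex of the two partners; N2-C1 measures 2.31 Å (bond order 0.21), N9-C8 measures 2.11 Å (0.32). From the point at 27% of that stretch the energy has 80.2 kcal/mol yet to fall to the minimum at the product end of the path. Overall the step has a -57.6 kcal/mol reaction energy between the minima at the two ends of the path, in electronic energy at B3LYP-D3(BJ)/def2-SVP in the gas phase.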